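In `C[C:8]1=[C:5](c2ccc(C(F)(F)F)cc2)[CH2:7][O:9][S@@:4](=O)[CH2:1]1>>C[C:8]([C:5](c1ccc(C(F)(F)F)cc1)=[CH2:7])=[CH2:1].O=[S:4]=[O:9]`, a methyl group sits on C8 and a phenyl ring on C5, and that phenyl ring carries a trifluoromethyl group para to C5. C8 and C5 are the two carbons of the ring double bond. As drawn, from left to right, this step is a retro-hetero-Diels-Alder loss of sulfur dioxide from a sultine to a diene. The ring of the sultine has six atoms: C8, C5, C7, O9, S4 and C1. Beside the double bond stand two methylene carbons: C1, attached to C8, and C7, attached to C5. C1 is bonded directly to sulfur, and C7 is bonded to the ring oxygen O9, which links it to sulfur. S4 also carries an oxygen outside the ring, drawn with a double bond, and it is the stereocentre of the molecule as drawn. The methyl group, the aryl ring and that outer oxygen are attached to reacting atoms, and their own bonds stay as drawn. Two bonds break: C1-S4 and C7-O9. C1-C8 rises to a double bond. C5-C7 rises to a double bond. C8-C5 drops to a single bond. O9-S4 rises to a double bond. The products are two separate molecules, and the ring is gone. In the diene, C1 and C7 are terminal methylene ends, and the inner carbons C8 and C5 bear the methyl group and the aryl ring. In sulfur dioxide, S4 bears two doubly bonded oxygens, O9 and the outer oxygen of the sultine. Counted from the reactant at its lowest located minimum: electronic energies, gas phase, geometries from B3LYP-D3(BJ)/def2-SVP throughout. Between B3LYP/def2-SVP and B3LYP-D3(BJ)/def2-SVP this step's barrier moves by -2.1 kcal/mol: from 20.0 kcal/mol to 17.9 kcal/mol. In its class, 105 steps computed alike, the same change comes to -0.6 kcal/mol in the median and to between -2.0 kcal/mol and +0.1 kcal/mol in eight of ten: this step lies under the lower end of that span. What to allow for on a next step of this class computed alike: 1.4 kcal/mol around the barrier at B3LYP/def2-SVP with the class's median added, as in eight of ten or more of these steps. For this step the sum is 19.4 kcal/mol and the barrier at B3LYP-D3(BJ)/def2-SVP 17.9 kcal/mol: 1.5 kcal/mol apart, outside the allowance; without the median added the miss is 2.1 kcal/mol; this step is one of the 105 steps counted.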